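Student: How much do two kinds of calculation differ on the barrier of this step, and what do I allow for on a next step of its kind?

Tutor: Start with the groups at the reacting atoms in `C#C[CH:8]([C:2]#[CH:5])[OH:3]>>C#C[CH:8]=[C:2]=[CH:5][OH:3]`: C8 carries a hydrogen, the hydroxyl oxygen O3, an ethynyl group outside the labelled atoms and the alkyne carbon C2, while C5, the terminal carbon of that alkyne, carries a hydrogen. In this step a carbon-oxygen bond forms, a carbon-oxygen bond breaks, a carbon-carbon single bond becomes a double bond and a carbon-carbon triple bond becomes a double bond; the steps of its class, steps that start from one molecule, taken from two public data sets and computed anew, all share this pattern of bonds between the same elements. The sorting looks at the changing bonds and at which of them share an atom, at nothing beyond in the molecule; the members hold up to 8 non-hydrogen atoms.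

The reactant, `C#C[CH:8]([OH:3])[C:2]#[CH:5]`, is a secondary alcohol whose carbon C8 holds two ethynyl groups. The one made of C2 and C5 takes part in the bond changes. O3 starts on C8 and ends on C5, and C2 lies between those two carbons and bonds to no oxygen on either side. O3-C5 forms and O3-C8 breaks, C2-C5 drops to a double bond and C8-C2 rises to a double bond. At the saddle point O3, C8, C2 and C5 form a ring of four atoms. The product, `C#C[CH:8]=[C:2]=[CH:5][OH:3]`, is an allene with C2 as its middle carbon; C5 now bears the hydroxyl group and a hydrogen, C8 the ethynyl group and a hydrogen.

On geometries from B3LYP-D3(BJ)/def2-SVP throughout: electronic energies in the gas phase, with barriers from the minimum at the reactant end of the path. 70.6 kcal/mol at M06-2X/def2-TZVP, 65.5 kcal/mol at ωB97M-V/def2-TZVP: this step's barrier moves by -5.1 kcal/mol between the two. Eight of ten of the 34 steps of its class computed alike show a move between -6.0 kcal/mol and -4.7 kcal/mol, with a median of -5.3 kcal/mol: this step lies inside that span. For a next step computed alike expect the barrier at ωB97M-V/def2-TZVP within 0.7 kcal/mol of its barrier at M06-2X/def2-TZVP plus the class's median: of the steps counted, eight of ten or more bear that out. This step's own barriers, 70.6 kcal/mol at M06-2X/def2-TZVP and 65.5 kcal/mol at ωB97M-V/def2-TZVP, differ by 5.1 kcal/mol; the sum with the median, 65.3 kcal/mol, is 0.2 kcal/mol off, within the allowance. This step belongs to the 34 steps counted.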